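The bonds to be made and broken in `O=[C:2]1[CH2:5][C:9](C(F)(F)F)=[C:7](c2ccccc2)[CH2:1][O:6]1>>O=[C:2]=[O:6].FC(F)(F)[C:9](=[CH2:5])[C:7](c1ccccc1)=[CH2:1]` can be read from the labels: C5-C2 breaks, C1-O6 breaks, and no pair of atoms that starts apart ends up bonded. What is made is bond order between atoms that are joined throughout: C5-C9 rises to a double bond, C7-C1 rises to a double bond, O6-C2 rises to a double bond, and C9-C7 drops to a single bond. The reactant is a six-membered lactone whose ring runs C2, C5, C9, C7, C1, O6 and back to C2. C2 carries the carbonyl oxygen outside the ring and is bonded to the ring oxygen O6, so the ester group makes up one stretch of the ring. C5 and C1 are the two methylene carbons, and they flank the one carbon-carbon double bond of the ring, C9-C7. C9 bears the trifluoromethyl group and C7 bears the phenyl group. The two bonds that break both lead out of the unit C2 and O6, so cutting them releases that unit, with its carbonyl oxygen, as carbon dioxide, `O=C=O`. The four ring carbons that remain form an open chain, C5, C9, C7, C1, with a methylene end on either side: this is the diene `C=C(C(=C)C(F)(F)F)c1ccccc1`. In the drawn structures, three electron pairs shift around the ring, and the double bond between the two substituted carbons gives way to two double bonds at the ends of the chain. How high does the saddle point of this step stand above the lactone?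

No structure was relaxed in a solvent: each number there rests on single points at the gas-phase geometries and is set against the gas phase; energies are electronic, at B3LYP-D3(BJ)/def2-SVP, the barrier counted from the minimum at the reactant end of the path; 0.5 kcal/mol or less counts as about the same. For the loss of carbon dioxide from the lactone, the calculation gives a barrier of 44.1 kcal/mol in the gas phase. The saddle point in question links the lactone with the diene and carbon dioxide. In the conductor-like model acetonitrile lowers the barrier by 0.6 kcal/mol and toluene lowers it by 0.3 kcal/mol: the second counts as about the same as in the gas phase. In SMD acetonitrile leaves the barrier unchanged to the tenth of a kcal/mol and toluene raises it by 0.4 kcal/mol: both count as about the same as in the gas phase. The trifluoromethyl group stays on C9 and the phenyl group stays on C7 through this step. Between the conductor-like model and SMD the barrier differs most for toluene: by 0.7 kcal/mol, SMD's being the higher. The charges are IAO charges. The labelled atoms are the ring atoms of the lactone as drawn, C2, C5, C9, C7, C1 and O6, and at them C5-C2 and C1-O6 break, C5-C9, C7-C1 and O6-C2 rise to double bonds, and C9-C7 drops to a single bond. Signs aside, the labelled atoms bear 0.11 e more charge at the transition state than at the reactant end of the path. In every 100 steps computed alike whose labelled atoms bear over 0.10 e more charge, signs aside, at the transition state, acetonitrile in the conductor-like model lowers the barrier in 62, raises it in 17 and leaves it about the same in 21: this step belongs to the 62 with the lower barrier; in SMD acetonitrile leaves this step's barrier about the same.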